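`c1[c:1](n(C)nc1C)[C:4]([NH:5][c:3]1c(N2CCC(CC2)N)c(cn[cH:2]1)-c1cc(Cl)cc(c1)Cl)=[O:7]`

We begin with a pyrazole that holds a methyl group on a ring carbon and another on a ring nitrogen. Its ring carbon C1 carries the carbonyl carbon C4, and C4 joins N5, which holds H5 and reaches a pyridine ring through C3. Beside C3, the pyridine holds a piperidine through the piperidine nitrogen, and that ring bears an amino group across from its nitrogen. The next pyridine carbon holds a phenyl ring with chlorine atoms on it.

`c1[c:1](n(C)nc1C)[C:4]([NH:5][c:3]1c(N2CCC(CC2)N)c(cn[cH:2]1)-c1cc(Cl)cc(c1)Cl)=[O:7]`

We read the moving part straight off the board: C4-N5 links the carbonyl to the nitrogen that holds the pyridine. What happens here is a rotation around the bond from carbon to nitrogen in an N-aryl amide. All our numbers come from a single source. The origin of the energies and coordinates is OrbMol v2, which is a neural network potential.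

A forecaster saw the drawing, the type of step and a note on the start, and no number. The forecaster read the start as the usual extended amide, with the pyridine ring away from the pyrazole and a weak contact possible between H5 and the piperidine nitrogen. The end form was thought to bring the pyridine and pyrazole onto one side, where they crowded each other, and it was placed above the start, with some relief if the rings stacked face to face. The barrier was traced to breaking the overlap between the nitrogen lone pair and the carbonyl, an overlap the forecaster took to be already weakened by leakage into the electron-poor pyridine. The link between carbonyl and pyrazole, the ortho crowding of the planar start and the bare gas phase were all counted as further help, which put the barrier under that of a simple alkyl amide. At the saddle point the forecaster pictured C4-N5 losing its partial double bond and the nitrogen turning pyramidal, which stretched the axis.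

Now we open the calculation. OrbMol v2 mimics ωB97M-V with def2-TZVPD. We set our zero on the board. Gas-phase electronic energy is meant, measured from the starting form. We find a barrier of 13.5 kcal/mol. The path was traced from one starting conformer. For the barrier the guess was 16.0 kcal/mol, 2.5 kcal/mol too high. The end lies 2.9 kcal/mol above the start, and the same path gives 10.6 kcal/mol for the reverse step. For end minus start the forecast stood at 4.0 kcal/mol, 1.1 kcal/mol too high.

We follow the atoms around O7. The side of O7 is held by C3 at the start and by H5 at the end. At the start the torsion O7-C4-N5-H5 is about 170°, at the saddle point 66°, at the end about 15°. At the transition state the torsion angle O7-C4-N5-C3 comes to -59°; it is about 0° at the start and about 180° at the end. At the transition state both groups on N5 lean toward O7, one on each face of the carbonyl plane. Only one of the two ways over the top was calculated.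

We turn to the bond at the centre of the board. At the saddle point C4-N5 is 1.44 Å; it is 1.37 Å at the start and 1.37 Å at the end. The forecast of 1.43 Å for the axis at the saddle point came out 0.01 Å too short. At the start the angle sum at N5 is 359°, at the transition state about 335°, at the end 358°.

We finish with the bonds on either side. C1-C4 turns as well on the way, and at the start C4-C1 is 1.48 Å, at the saddle point 1.46 Å, at the end 1.48 Å. N5-C3 turns as well on the way, and at the transition state the twist about N5-C3 (zero when flat) comes to about 30°; it is about 5° at the start and about 65° at the end.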